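`C[C:2]#[N+:4][CH2-:8].CC(=O)[C:7](C)=[CH2:9]>>CC(=O)[C@@:7]1(C)[C:2](C)=[N:4][CH2:8][CH2:9]1`

`C[C:2]#[N+:4][CH2-:8].CS[C:7](C)=[CH2:9]>>CS[C@:7]1(C)[C:2](C)=[N:4][CH2:8][CH2:9]1`

Taken from left to right as drawn, the one reaction is a 1,3-dipolar cycloaddition of a nitrile ylide to an alkene and so is the other.

Both reactions start from the same nitrile ylide, `C[C:2]#[N+:4][CH2-:8]`, and in both it meets an alkene with a double bond between C7 and C9, where C9 is a bare methylene end. In the acetyl member the alkene on the left-hand side is `CC(=O)[C:7](C)=[CH2:9]`, and the right-hand side is the single molecule `CC(=O)[C@@:7]1(C)[C:2](C)=[N:4][CH2:8][CH2:9]1`. In the methylthio member the alkene is `CS[C:7](C)=[CH2:9]`, and the right-hand side is `CS[C@:7]1(C)[C:2](C)=[N:4][CH2:8][CH2:9]1`. In each reaction C2-C7 forms and C8-C9 forms, and C7-C9 drops to a single bond. The carbon-nitrogen triple bond of the ylide is gone, and a carbon-nitrogen double bond joins those two atoms on the right-hand side. The formal plus and minus charges of the ylide are gone as well. Each product holds a five-membered ring. That ring runs from C7 to C2, on to N4, C8 and C9, and back to C7. The one group that is changed stands on C7: an acetyl group, bonded through its carbonyl carbon, in the acetyl member, and a methylthio group, bonded through its sulfur, in the methylthio member. On both sides of each reaction that group sits directly on C7, one of the atoms whose bonds change.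

The four reaction energies are electronic energies, computed at B3LYP-D3(BJ)/def2-SVP; lower means more negative or less positive, and a lower member is named only where the two differ by more than 1.0 kcal/mol; right-hand side less left-hand side, taken between the separate, relaxed molecules of the two sides: that is either member's reaction energy; structures are not part of the comparison: reactants and products are the gas-phase ones in both media.

The acetyl member has a reaction energy of -68.4 kcal/mol in the gas phase, the methylthio member one of -72.7 kcal/mol; the difference comes to 4.3 kcal/mol, and the lower value belongs to the methylthio member.

The acetyl member's reaction energy in a conductor-like polarizable continuum model of acetonitrile amounts to -68.1 kcal/mol, the methylthio member's to -72.0 kcal/mol: a difference of 3.9 kcal/mol, and the methylthio member lies lower.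

On paper, the methylthio member's reaction forwards and the acetyl member's backwards add up to an exchange, whose energy is the methylthio member's reaction energy less the acetyl member's.

On going from the gas phase to the conductor-like model of acetonitrile the reaction energy of the acetyl member shifts by +0.3 kcal/mol, the one of the methylthio member by +0.7 kcal/mol; the difference reads -4.3 kcal/mol in the gas phase and -3.9 kcal/mol in the conductor-like model of acetonitrile and so changes by 0.4 kcal/mol.

From 176 reactions of this class 149 pairs were formed and counted: one reaction energy shifts by 0.5 kcal/mol and a pair's difference by 0.4 kcal/mol (median sizes); in eight pairs out of ten the difference changes by 0.6 kcal/mol at most; ranking is possible in the gas phase for 115 pairs: in the conductor-like model of acetonitrile the ranking comes out the same in 111, opposite in none, too close to call in 4; this pair is part of that count.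

If a further pair from the class is to be judged, take the difference as it stands in the gas phase and use that value in the conductor-like model of acetonitrile: eight pairs out of ten stay within 0.6 kcal/mol; of the 115 ranked pairs the ranking survives in 111; one reaction energy alone shifts by 0.5 kcal/mol in the median, more than the 0.4 kcal/mol of a difference but short of double; agreement between the two settings is counted; the accuracy of the continuum model is a separate matter.

This pair's own difference changes by 0.4 kcal/mol between the two settings, within the rule's 0.6 kcal/mol; the methylthio member stays the lower member, in the gas phase and in the conductor-like model of acetonitrile.

How often such an estimate holds was counted on some computed cases of the class; for further cases it may hold less often.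

The gas-phase reaction energies are better taken from ωB97M-V/def2-TZVP, which on the same geometries gives -75.5 kcal/mol for the acetyl member and -78.6 kcal/mol for the methylthio member.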